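Read from left to right, the step is `C[Si](C)(C)/[C:9]([CH3:4])=[CH:2]/[CH:6]=[CH:5]\C=C\Cl>>C[Si](C)(C)[C:9](=[CH2:4])/[CH:2]=[CH:6]\[CH2:5]/C=C/Cl`. A trimethylsilyl group sits on C9, and C9 also carries the methyl carbon C4, which holds H4. At the other end of the chain of five labelled carbons, C4, C9, C2, C6 and C5, the atom C5 bears a vinyl group with chlorine on its end carbon. C2 and C6 carry hydrogen alone. The drawing changes no bond to silicon and none to chlorine.

Comparing the two sides, H4-C5 forms and H4-C4 breaks. C4-C9 rises to a double bond, and C2-C6 rises to a double bond, while C9-C2 drops to a single bond and C6-C5 drops to a single bond. As drawn, from left to right, this step is a [1,5]-sigmatropic hydrogen shift.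

The saddle point and the minima on both sides were optimised at B3LYP-D3(BJ)/def2-SVP, and each of the three other levels here is a single point on those structures. How high is the barrier at each level? What energy separates the two sides? And how large is each difference from the level that supplied the geometries? Unless something else is named, an energy here is an electronic energy at B3LYP-D3(BJ)/def2-SVP in the gas phase, and a barrier is counted from the reactant at its lowest located minimum.

The hydrogen transfer faces a barrier in electronic energy above the reactant at its lowest located minimum at B3LYP-D3(BJ)/def2-SVP in the gas phase that comes to 41.1 kcal/mol. The first single point assigns it a barrier in electronic energy above the reactant at its lowest located minimum at M06-2X/def2-TZVP//B3LYP-D3(BJ)/def2-SVP in the gas phase that comes to 43.2 kcal/mol. The second yields a barrier in electronic energy above the reactant at its lowest located minimum at PBE0-D3(BJ)/def2-SVP//B3LYP-D3(BJ)/def2-SVP in the gas phase that comes to 39.1 kcal/mol. The third brings a barrier in electronic energy above the reactant at its lowest located minimum at ωB97X-D/def2-SVP//B3LYP-D3(BJ)/def2-SVP in the gas phase that comes to 41.6 kcal/mol.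

Now the two ends of the step, with the same levels in the same order. The calculation places between them a reaction energy in electronic energy between the separate, relaxed molecules of the two sides at B3LYP-D3(BJ)/def2-SVP in the gas phase that comes to 10.4 kcal/mol. The first single point assigns a reaction energy in electronic energy between the separate, relaxed molecules of the two sides at M06-2X/def2-TZVP//B3LYP-D3(BJ)/def2-SVP in the gas phase that comes to 7.3 kcal/mol. The second yields a reaction energy in electronic energy between the separate, relaxed molecules of the two sides at PBE0-D3(BJ)/def2-SVP//B3LYP-D3(BJ)/def2-SVP in the gas phase that comes to 10.2 kcal/mol. The third brings a reaction energy in electronic energy between the separate, relaxed molecules of the two sides at ωB97X-D/def2-SVP//B3LYP-D3(BJ)/def2-SVP in the gas phase that comes to 7.4 kcal/mol.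

That leaves the differences for this one saddle point, level by level, and they apply to the barrier alone. Taking the first single point, in electronic energy in the gas phase, the change from B3LYP-D3(BJ)/def2-SVP to M06-2X/def2-TZVP//B3LYP-D3(BJ)/def2-SVP raises the barrier, counted from the reactant at its lowest located minimum, by 2.1 kcal/mol. Turning to the second, in electronic energy in the gas phase, the change from B3LYP-D3(BJ)/def2-SVP to PBE0-D3(BJ)/def2-SVP//B3LYP-D3(BJ)/def2-SVP lowers the barrier, counted from the reactant at its lowest located minimum, by 1.9 kcal/mol. Finally, in electronic energy in the gas phase, the change from B3LYP-D3(BJ)/def2-SVP to ωB97X-D/def2-SVP//B3LYP-D3(BJ)/def2-SVP moves the barrier, counted from the reactant at its lowest located minimum, by 0.5 kcal/mol, which counts as about the same.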